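`C/[CH:1]=[N+:6](/C)[O-:5].FC(F)(F)[N:8]=[CH2:7]>>C[C@@H:1]1[N:6](C)[O:5][CH2:7][N:8]1C(F)(F)F`

`C/[CH:1]=[N+:6](/C)[O-:5].N#CC[N:8]=[CH2:7]>>C[C@H:1]1[N:6](C)[O:5][CH2:7][N:8]1CC#N`

Taken from left to right as drawn, each of the two reactions is a 1,3-dipolar cycloaddition of a nitrone to an imine.

The single change between the two reactions is the group on N8: a trifluoromethyl group in the trifluoromethyl member, a cyanomethyl group in the cyanomethyl member. On the left-hand side of each stand two molecules. One is the nitrone: C1 carries a methyl group and a hydrogen and is double-bonded to N6, N6 carries a methyl group and O5, and the drawing puts a positive charge on N6 and a negative charge on O5. The other is the imine, with a methylene carbon, C7, double-bonded to N8. On the right-hand side of each stands one molecule, an uncharged ring of five atoms running C1, N6, O5, C7, N8 and back to C1. Two bonds form, C1-N8 and O5-C7. C1-N6 drops to a single bond, and N8-C7 drops to a single bond. The changed group stands directly on N8 on both sides: on the left on the imine nitrogen, on the right on the ring nitrogen between C1 and C7. That places it on an atom whose bonds change. In the trifluoromethyl member the three fluorines are on the carbon attached to N8; in the cyanomethyl member a methylene carbon joins N8 to the cyano group.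

Which member has the lower, that is the more negative, reaction energy is said only for differences above 1.0 kcal/mol; either member's reaction energy is a difference between the separate, relaxed molecules of the two sides: right-hand side less left-hand side; gas phase and electronic energy are common to the four reaction energies; structures are not part of the comparison: reactants and products are those optimised at B3LYP-D3(BJ)/def2-SVP for both levels.

For the reaction energy at M06-2X/def2-TZVP the calculation returns -29.6 kcal/mol for the trifluoromethyl member and -26.7 kcal/mol for the cyanomethyl member; the trifluoromethyl member's reaction energy is the lower of the two, by 2.9 kcal/mol.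

Taken at ωB97M-V/def2-TZVP, the reaction energy is -29.7 kcal/mol in the trifluoromethyl member's case and -26.7 kcal/mol in the cyanomethyl member's; the trifluoromethyl member's reaction energy is the lower of the two, by 3.0 kcal/mol.

The difference, the cyanomethyl member's reaction energy less the trifluoromethyl member's, is what a formal exchange would cost or give: the cyanomethyl member's reaction forwards together with the trifluoromethyl member's backwards.

The trifluoromethyl member's reaction energy shifts by -0.1 kcal/mol between M06-2X/def2-TZVP and ωB97M-V/def2-TZVP; the cyanomethyl member's shifts by 0.0 kcal/mol; the difference was +2.9 kcal/mol and becomes +3.0 kcal/mol: a change of 0.1 kcal/mol.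

For 30 counted pairs from 44 reactions of the class, 0.4 kcal/mol is the median size of a difference's change, 0.4 kcal/mol that of a reaction energy's shift; in eight pairs out of ten the change is 0.6 kcal/mol or less; for the 23 pairs that can be ranked at M06-2X/def2-TZVP, the ranking at ωB97M-V/def2-TZVP is the same in 23, reversed in none and too close to call in none; this pair was itself counted for the class.

If a pair is a new one of this class, estimate the difference at ωB97M-V/def2-TZVP by the one at M06-2X/def2-TZVP; eight times out of ten the two lie within 0.6 kcal/mol; the ranking is kept in 23 of 23 ranked pairs; single reaction energies are shifted no more than differences in this class: 0.4 kcal/mol against 0.4 kcal/mol in the median; the accuracy of either level is not what these counts test.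

In this pair the difference changes by 0.1 kcal/mol, within the rule's 0.6 kcal/mol; and the trifluoromethyl member keeps the lower reaction energy from M06-2X/def2-TZVP to ωB97M-V/def2-TZVP.

How often such an estimate holds was counted on some computed cases of the class; for further cases it may hold less often.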